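The forecaster's first thought on seeing the structures was that the two ends of the nitrogen chain would behave differently. The structures are these: `CC(=O)[N-:3]/[N+:7](C)=[N:6]/C.C1CC1[CH:5]=[CH2:8]>>CC(=O)[N:3]1[N:7](C)[N:6](C)[CH2:8][C@@H:5]1C1CC1`. The step drawn here, read from left to right, is a 1,3-dipolar cycloaddition of an azimine to an alkene. Partner A is `C/[N:6]=[N+:7](\C)[N-:3]C(C)=O`, which bears N3, N6 and N7, and partner B is `[CH2:8]=[CH:5]C1CC1`, which bears C5 and C8.

Before anything is claimed, the drawing has to be read. N3 carries the acetyl group and the formal negative charge. N7 stands in the middle of the chain with the formal positive charge and a methyl group, and N6 at the far end carries a methyl group too. C5 bears the cyclopropyl ring, and C8 is a methylene end. Two bonds form, N6-C8 and N3-C5. N6-N7 drops to a single bond, and so does C8-C5. The product holds a five-membered ring of three nitrogens and two carbons. The transition state in question is the endo one.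

What can a reader with only this drawing say? The forecaster reasoned that the acetyl group would withdraw density from N3 and leave N6 as the more nucleophilic end, a ranking that is probably mistaken, as N6 is more likely the electrophilic end. The cyclopropyl group was thought to stabilise positive character at C5. The forecaster mistakenly concluded that C8 should then be the carbon most willing to accept a nucleophile, though such stabilisation would make C8 the nucleophilic carbon. It expected N6-C8 to be the tighter of the two forming bonds at the transition state. N3-C5 was expected to be clearly longer because it would have to wait for charge to build at C5. The forecaster judged the dipole to be fairly reactive. It reasoned that the unactivated alkene and the loss of entropy would push the free-energy barrier up. It expected a central transition state.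

What has to be known before any length means anything? Whether one saddle point connects the two ends. The path runs in one stage, and the saddle point has a single imaginary frequency of 345i cm-1. Which bonds stretch in that motion? N6-C8 makes up 63% of the stretching of the two forming bonds in the imaginary mode, and N3-C5 makes up 37% of the stretching of the two forming bonds in the imaginary mode.

That leaves the geometry of the saddle point, one forming bond at a time. The optimised structure has N6-C8 measuring 2.04 Å at the transition state; the forecast of 2.05 Å for N6-C8 came out 0.01 Å too long, which counts as a hit. The other forming bond needs the same check. The calculation shows N3-C5 measuring 2.16 Å, and the forecast of 2.40 Å for N3-C5 came out 0.24 Å too long. What are these distances to be held against? The finished ring has N6-C8 measuring 1.45 Å at the product end of the path and N3-C5 measuring 1.48 Å.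

A distance says how close two atoms stand, and it leaves open how much bond exists between them. The bond orders are of Wiberg's kind, in the IAO basis and the charges are IAO charges, at B3LYP-D3(BJ)/def2-SVP. At the saddle point the computed structure has a bond order of 0.45 for N6-C8 at the transition state and a bond order of 0.34 for N3-C5. The two bonds drawn double in the partners stand at a bond order of 1.31 for N6-N7 and a bond order of 1.44 for C8-C5. How much of the change is that? N6-C8 has covered 45% of the way to its product bond order, and N3-C5 has covered 36% of the way to its product bond order. The two forming bonds have made 40% of their change in bond order on average. That brings up the look of the saddle point as a whole: the blind forecast that the transition state would be central holds: the saddle point is central.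

Which partner hands electrons to which? The frontier orbitals come in here. The gap from the HOMO of partner B to the LUMO of partner A at B3LYP-D3(BJ)/def2-SVP, 4.7 eV, is smaller than the gap from the HOMO of partner A to the LUMO of partner B at B3LYP-D3(BJ)/def2-SVP, 6.7 eV. The charges of the two partners speak to the same question directly: partner B has given up 0.07 e of charge at the transition state, and partner A has taken up 0.07 e of charge at the transition state.

Only now does the cost come in, and its terms need fixing. Energies are given in free energy (harmonic, 1 M) at ωB97M-V/def2-TZVP//B3LYP-D3(BJ)/def2-SVP in the gas phase, unless something else is named, and a barrier is counted from the complex of the two partners. What does it take to bend the two partners? The electronic distortion energy of partner A at B3LYP-D3(BJ)/def2-SVP in the gas phase, 9.8 kcal/mol, and that of partner B, 9.4 kcal/mol, are about the same. Against that cost stands an electronic interaction energy of -13.7 kcal/mol between the two distorted partners at the transition state at B3LYP-D3(BJ)/def2-SVP in the gas phase. What does the whole step deliver? The step carries a reaction energy in free energy (harmonic, 1 M) between the minima at the two ends of the path at ωB97M-V/def2-TZVP//B3LYP-D3(BJ)/def2-SVP in the gas phase that comes to -25.7 kcal/mol.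

The height of the saddle itself remains. The climb comes out as a barrier of 5.4 kcal/mol in electronic energy above the separated molecules at B3LYP-D3(BJ)/def2-SVP in the gas phase. The figure to set beside it is a barrier of 23.7 kcal/mol in free energy (harmonic, 1 M) above the complex of the two partners at ωB97M-V/def2-TZVP//B3LYP-D3(BJ)/def2-SVP in the gas phase, and the blind forecast of 22.0 kcal/mol for the barrier in free energy (harmonic, 1 M) above the complex of the two partners at ωB97M-V/def2-TZVP//B3LYP-D3(BJ)/def2-SVP in the gas phase came out 1.7 kcal/mol too low, which counts as a hit.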